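Reading the groups at the reacting atoms straight off the drawing: `[CH3:7][OH:5].CCC[CH:3]=[O:9]>>[CH2:7]=[O:5].CCC[CH2:3][OH:9]`. The step drawn here, read from left to right, is an uncatalysed transfer of two hydrogens from an alcohol to a carbonyl group.

The alcohol is methanol. Its carbon, C7, carries three hydrogens, one of them named H7, and a single bond to O5, and O5 carries H5. So both hydrogens on the move start on neighbouring atoms of one carbon-oxygen unit, and C7 has no carbon substituent at all. The carbonyl partner is butanal. C3 bears a straight propyl chain, one hydrogen of its own and a double bond to O9, and O9 has no hydrogen as drawn. The propyl chain holds no other functional group, and none of its bonds changes. Beyond that chain, only hydrogen sits on the reacting atoms. Both reactants are neutral, and no charged atom appears in any drawn structure.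

Two bonds break: H7-C7 and O5-H5. Two bonds form: H7-C3 and H5-O9. H7 passes from carbon to carbon, from C7 to C3, and H5 passes from oxygen to oxygen, from O5 to O9. C7-O5 rises to a double bond, and C3-O9 drops to a single bond. The carbon skeletons of the two molecules stay separate throughout. On the right stand formaldehyde, with a double bond from C7 to O5, and butanol, where C3 now carries the former H7 and O9 now carries the former H5.

Electronic energies in the gas phase, barriers from the separated molecules; both levels on geometries from B3LYP-D3(BJ)/def2-SVP. +1.6 kcal/mol: by so much this step's barrier moves from M06-2X/def2-TZVP, 29.8 kcal/mol, to ωB97M-V/def2-TZVP, 31.4 kcal/mol. The class's own record, 123 steps computed alike: a median move of +1.3 kcal/mol, eight of ten from +1.0 kcal/mol to +1.6 kcal/mol: this step lies at the upper edge of that span. Add the class's median to a barrier at M06-2X/def2-TZVP: in eight of ten or more of these steps the sum lay within 0.3 kcal/mol of the barrier at ωB97M-V/def2-TZVP; on a next step of the class allow for as much. For this step too the sum came within the allowance: 31.1 kcal/mol, 0.3 kcal/mol from its barrier at ωB97M-V/def2-TZVP; taken as it is, the barrier at M06-2X/def2-TZVP misses that at ωB97M-V/def2-TZVP by 1.6 kcal/mol; this step is one of the 123 steps counted.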